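A: On the reactant `C/[N:9]=[C:6](\C)[CH-:7][N+:3]#[C:8]c1ccc(Br)cc1`, one methyl group sits on N9, a second methyl group sits on C6, and a bromophenyl group sits on C8, with the bromine para to C8. C7 bears one hydrogen and the formal negative charge, and N3 bears the formal positive charge and no group at all.

B: How are those atoms strung together?

A: As an open chain of five atoms. N9 is double-bonded to C6, C6 is singly bonded to C7, C7 is singly bonded to N3, and N3 is triple-bonded to C8. N9 and C8 stand at the two ends.

B: Then a bond between the ends closes a ring. Is that the step?

A: It is. As drawn, the step is `C/[N:9]=[C:6](\C)[CH-:7][N+:3]#[C:8]c1ccc(Br)cc1>>C[n:9]1[c:6](C)[cH:7][n:3][c:8]1-c1ccc(Br)cc1`.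

B: Count the bonds for me. What is new?

A: One bond: C8-N9 forms. No bond breaks. The rest is a change of order along the chain: C7-C6 rises to a double bond, C6-N9 drops to a single bond, and C8-N3 drops to a double bond.

B: And the formal charges on C7 and N3?

A: Both are gone in the product as drawn, which carries no formal charge anywhere.

B: Does any atom or group change its place?

A: None does. C7 keeps its hydrogen, N9 and C6 keep their methyl groups, and C8 keeps the bromophenyl group. Reactant and product are isomers. The product `C[c:6]1[cH:7][n:3][c:8](-c2ccc(Br)cc2)[n:9]1C` is an imidazole, a five-membered ring of two nitrogens and three carbons. In it, C8 stands between N3 and N9, and the two methyl groups sit on neighbouring ring atoms. No structure was relaxed in a solvent: each number there rests on single points at the gas-phase geometries and is set against the gas phase; energies are electronic, at B3LYP-D3(BJ)/def2-SVP, the barrier counted from the minimum at the reactant end of the path; 0.5 kcal/mol or less counts as about the same. For the closure of C8-N9, the calculation finds a barrier of 1.3 kcal/mol in the gas phase.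

B: N3 stays between C7 and C8 from one end of the step to the other.

A: In the conductor-like model acetonitrile raises the barrier by 0.8 kcal/mol and toluene raises it by 0.4 kcal/mol: the second counts as about the same as in the gas phase.

B: In SMD acetonitrile raises the barrier by 1.0 kcal/mol and toluene raises it by 0.6 kcal/mol.

A: The conductor-like model and SMD lie within 0.5 kcal/mol of each other in the barrier, for each solvent.

B: By charge is meant the IAO charge.

A: The labelled atoms are the five of the chain as drawn, N9, C6, C7, N3 and C8, and at them C8-N9 forms, C7-C6 rises to a double bond, C8-N3 drops to a double bond and C6-N9 drops to a single bond. The labelled atoms bear 0.17 e more charge, whatever its sign, at the transition state than at the reactant end of the path. In every 100 steps computed alike whose labelled atoms bear over 0.10 e more charge, signs aside, at the transition state, acetonitrile in the conductor-like model lowers the barrier in 62, raises it in 17 and leaves it about the same in 21: this step belongs to the 17 with the higher barrier; in SMD acetonitrile raises this step's barrier.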